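Here is the problem as it is set. You are given the reaction `C[C@@H:8](O)[C:3](=O)[NH2:5]>>C[CH2:8]O.O=[C:3]=[NH:5]`, in which the reactant `C[C@@H](O)C(N)=O` gives `CCO` and `N=C=O`. What is the barrier, and what is the reaction energy? The convention for both comes next.

The data set of Grambow, Pattanaik and Green reports no path followed down from this saddle point; it checked that the motion of the imaginary mode fits the bonds that change. The saddle point and the energies at ωB97X-D3/def2-TZVP are the set's: electronic energies in the gas phase, each side as the set optimised it, the molecules of a side together as one complex. Ours, at B3LYP-D3(BJ)/def2-SVP on the set's geometries, are the bond orders (Wiberg, IAO basis), the IAO charges and any energy named at that level.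

Now the solution, and you begin with the drawn structures. Which bonds change? N5 carries H5 in the reactant, and in the products the former H5 sits on C8. So N5-H5 breaks and C8-H5 forms. C8 is bonded to C3 in the reactant, and C8-C3 breaks. Which atoms make up the reacting ring? C8, C3, N5 and H5, a ring of four atoms at the transition state.

What would you expect with the structures alone in hand? The forecaster reasoned that a hydrogen bridging two atoms with only one atom between them would have an angle far from linear and poor overlap. It reasoned that barriers of such eliminations from amides should therefore be high. The forecaster thought the hydroxyl group on C8 would weaken the bond to C3 somewhat, and it expected a barrier slightly under that of the analogue without substituents. The forecaster argued that C8 would be a poor base until its bond to C3 had largely gone. It therefore expected the bond from nitrogen to hydrogen to be appreciably stretched, and it expected the new bond from carbon to hydrogen to be long for a bond of its kind.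

How high is the climb? The calculation gives a 93.9 kcal/mol barrier above the reactant. The blind forecast of 76.0 kcal/mol for the barrier lies 17.9 kcal/mol under the calculated value. For the balance of the two sides you have a reaction energy that comes to 16.2 kcal/mol. The way back has a reverse barrier of 77.7 kcal/mol above the products' complex.

Where does H5 stand at the saddle point? The optimised structure shows 1.39 Å for C8-H5 and 1.32 Å for N5-H5 and 1.98 Å for C8-C3 at the transition state. On the forming bond, the forecast of 1.45 Å for C8-H5 is 0.06 Å longer than the calculated value and counts as a hit. As to the bond to nitrogen: the forecast of 1.28 Å for N5-H5 is 0.04 Å shorter than the calculated value and counts as a hit. How far has each bond come? N5-H5 has made 61% of its change in bond order, C8-C3 has made 58% of its change in bond order, and C8-H5 has made 32% of its change in bond order.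

Answer: a barrier of 93.9 kcal/mol above the reactant at ωB97X-D3/def2-TZVP; a reaction energy of 16.2 kcal/mol at ωB97X-D3/def2-TZVP.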